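For the step `C=C[C:3]#[N+:2][O-:7].C1CC[C:4](=[S:8])C1>>C=C[C:3]1=[N:2][O:7][C:4]2(CCCC2)[S:8]1`, how far along its path does the saddle point lie, how does that position go with the reaction energy, inside the class of the step and from class to class, and does this step go with its class?

Two bonds have to be made, C3-S8 and O7-C4, and none has to be broken outright: S8-C4 drops to a single bond, and C3-N2 goes from the triple bond of the reactant to the double bond of the product. N2-O7 is drawn as a single bond in reactant and product alike.

The step drawn here, read from left to right, is a 1,3-dipolar cycloaddition of a nitrile oxide to a thiocarbonyl group.

The first partner is `C=C[C:3]#[N+:2][O-:7]`, a nitrile oxide. Its reacting chain runs from O7, which carries the formal negative charge, through N2, which carries the formal positive charge, to C3. C3 has its triple bond to N2 and a single bond to a vinyl group, and it holds no hydrogen. The double bond of that vinyl group is drawn unchanged in the product, next to C3.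

The second partner is `[S:8]=[C:4]1CCCC1`, cyclopentanethione: a ring of five carbon atoms, one of which is C4, with S8 doubly bonded to C4. The neighbours of C4 in the ring are two methylene groups, and C4 holds no hydrogen. S8 has no neighbour other than C4.

In the step, the carbon end of the nitrile oxide binds the sulfur of the thiocarbonyl group, and the oxygen end binds its carbon. At the saddle point the reacting atoms form a ring of five atoms.

The product is `C=C[C:3]1=[N:2][O:7][C:4]2(CCCC2)[S:8]1`. Its new ring has five members, in the sequence C3, N2, O7, C4, S8, and it closes through the bond from S8 back to C3. In this product N2 is bonded to C3 and O7, O7 is bonded to N2 and C4, the vinyl group remains on C3, and the formal charges are gone. C4 has O7, S8 and the two methylene groups as neighbours, so it is the spiro atom shared by the new ring and the carbocycle.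

At B3LYP-D3(BJ)/def2-SVP in the gas phase: electronic energies, counted from the complex of the two partners; a bond's progress is the share made of its change in Wiberg bond order between the path's two ends. The step has a barrier of 8.9 kcal/mol and a reaction energy of -30.1 kcal/mol. At the saddle point C3-S8 measures 2.42 Å (bond order 0.29) and O7-C4 measures 2.37 Å (bond order 0.20). There the two forming bonds have come 25% of their way on the mean; in its class, 64 steps computed alike, the median is 23% and eight of ten lie between 18% and 24%: this step lies at the upper edge of that span, within a point of its end. Up to a reaction energy of -35.4 kcal/mol, their median, these steps make up the more downhill half, with saddle points at a median of 20%; the other half at 24%: in this class the bonds have come less far at the saddle points of the more downhill steps; this step is of the less downhill half. Three classes computed alike, in the order of their median reaction energies, each with that median and with the median of how far the bonds have come at its saddle points: this step's own class, 64 steps: -35.4 kcal/mol, 23%; 38 steps of the kind a concerted [3,3] rearrangement of an O-allylic thiono compound to the S-allylic thiolo compound: -10.3 kcal/mol, 43%; 110 steps of the kind a Chugaev elimination: +5.0 kcal/mol, 46%. Within 5 points of the median of this step's class: there lie eight of ten or more of its steps, and so much a next step of the class has to allow for; less far the more downhill that next step is. For steps of this kind the more reliable ωB97M-V/def2-TZVP puts the reaction energy about 10 kcal/mol lower than B3LYP-D3(BJ)/def2-SVP does, which would make it about -40 kcal/mol for this step. At ωB97M-V/def2-TZVP the median reaction energy for this step's class would be about -45 kcal/mol in place of -35.4 kcal/mol.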